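`c1(COc2ccccc2)oc2c(n1)C[CH2:7][N:3]([CH2:4]2)[C:1](=[O:6])[c:5]1[n:2][nH]c2ccccc12`

This molecule has a benzene ring, an oxazole fused to a piperidine ring, and an indazole. The benzene ring hangs through an ether oxygen and a methylene from the oxazole carbon between its oxygen and nitrogen, and the piperidine nitrogen N3 carries the carbonyl C1, which joins C5 of the indazole, the carbon beside N2.

`c1(COc2ccccc2)oc2c(n1)C[CH2:7][N:3]([CH2:4]2)[C:1](=[O:6])[c:5]1[n:2][nH]c2ccccc12`

The moving part is the bond C1-N3. The motion is a turn about the bond from carbon to nitrogen in a tertiary amide. N3 holds the ring methylenes C4 and C7: C4 sits directly on the oxazole, and C7 reaches it through another methylene. The origin of both geometries and energies is a neural network potential, OrbMol v2.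

Working from the drawing alone, the forecaster took the barrier to come mainly from losing the donation of the N3 lone pair into the carbonyl. The forecaster reckoned that the indazole on C1 competed a little for that carbonyl and crowded the planar form, weakening the amide's hold. With nothing around the lone molecule to support the polar planar amide, the forecaster placed the barrier on the gentle side for an aryl-type tertiary amide. The forecaster saw that the two forms differed only in which ring methylene faced O6. C4 stood beside the electron-poor oxazole, and the forecaster judged its hydrogens slightly acidic and weakly drawn to O6, making the start marginally better. The forecaster also judged the two methylenes equally demanding toward the indazole, leaving only a sliver between the forms. At the saddle point, the forecaster pictured the nitrogen pyramidalising and the axis stretching as the resonance was lost.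

In the first minimum C4 stands on the side of O6, and in the second minimum C7 does. The torsion angle O6-C1-N3-C7 runs from about 170° in the first minimum to 62° in the transition state and to about 5° in the second minimum. The dihedral angle O6-C1-N3-C4 goes from about -10° through -64° at the transition state to about -175°. At the transition state both groups on N3 lean toward O6, one on each face of the carbonyl plane. C1-N3 measures 1.43 Å in the transition structure, against 1.36 Å in the first minimum and 1.36 Å in the second minimum. On the axis at the transition state the forecaster said 1.44 Å, which is 0.01 Å too long. The angle sum at N3 moves from 360° through about 335° in the transition structure to 360°. In the first minimum C1-O6 is 1.22 Å, at the transition state 1.21 Å, in the second minimum 1.22 Å. A turn about C1-C5 comes with the motion. In the first minimum the departure from flat about C1-C5 is about 35°, at the saddle point about 0°, in the second minimum about 30°. The potential was built to copy ωB97M-V/def2-TZVPD. Now for the energies along this path. Energies are gas-phase electronic energy, counted from the first minimum. The path passes through a saddle point 14.9 kcal/mol above the start, and the end form faces a barrier of 13.4 kcal/mol for the way back. The path was traced from one starting conformer. For the barrier the forecast was 15.0 kcal/mol, 0.1 kcal/mol too high. Counted from the start, the final form is 1.5 kcal/mol higher. For end minus start the forecast was 0.3 kcal/mol, 1.2 kcal/mol too low. Only one of the two paths over the top was calculated.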